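Student: When `[H]/N=C/C` and `C=NC` join to give `C=NCC(C)N`, where along the path does the hydrogen move and how high is the climb?

Start with what the drawings show. In `[H]/[N:6]=[CH:5]/C` the carbon C5 bears a methyl group and a hydrogen, and it is doubly bonded to N6, which bears one hydrogen. In `[CH3:9][N:1]=[CH2:4]` the nitrogen N1 stands between two carbons: the methylene end C4, doubly bonded to it, and the methyl carbon C9, which carries H9. In the product `C[CH:5]([NH2:6])[CH2:4][N:1]=[CH2:9]` the carbon C5 is joined to C4, and N6 has become an amino group. So C5-C4 forms, N6-H9 forms and C9-H9 breaks. C5-N6 drops to a single bond, C4-N1 drops to a single bond, and C9-N1 rises to a double bond. The reacting atoms C5, N6, H9, C9, N1 and C4 make a ring of six at the transition state.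

What would one expect from the structures alone? The forecaster reasoned that a hydrogen shift of this ene type through a six-membered ring should pass a single transition state. The forecaster thought that both carbons of the new bond are the electrophilic ends of imines, so that the carbon-carbon bond should form without strong polar help. The forecaster also judged that H9 sits on a methyl group whose acidity should be only slightly raised by the neighbouring nitrogen. It reasoned that the carbon-carbon bond would develop first, and it expected the hydrogen to finish its migration afterwards. With two thermally unactivated imines, the forecaster expected a barrier typical of unactivated thermal ene reactions, and it expected a transition state roughly midway between the two ends.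

Now follow the path. Two conventions come beforehand: by bond order is meant the Wiberg bond order in the IAO basis, by charge the IAO charge, and barriers are counted from the complex of the two partners; unless something else is named they are given in electronic energy, in the gas phase, at B3LYP-D3(BJ)/def2-SVP.

Look at H9 and its two neighbours near the reactant end, and at the gap between the two carbons: at 26% of the stretch of the path in which the bonds change the electronic energy at B3LYP-D3(BJ)/def2-SVP in the gas phase is 18.6 kcal/mol above the complex of the two partners, with C5-C4 at 2.44 Å (bond order 0.09), N6-H9 at 1.62 Å (0.15), C9-H9 at 1.13 Å (0.78).

The next thing to ask is where the top lies. The calculation finds that the transition state comes at 42% of the stretch of the path in which the bonds change. The climb to it comes out as a 29.3 kcal/mol barrier in electronic energy above the complex of the two partners at B3LYP-D3(BJ)/def2-SVP in the gas phase. On the same geometries the calculation gives a 37.0 kcal/mol barrier in electronic energy above the complex of the two partners at ωB97M-V/def2-TZVP//B3LYP-D3(BJ)/def2-SVP in the gas phase. On the height: the blind forecast of 36.0 kcal/mol for the barrier in electronic energy above the complex of the two partners at B3LYP-D3(BJ)/def2-SVP in the gas phase came out 6.7 kcal/mol too high. On the position of the top: the blind forecast that the transition state would be central holds: judged by how far the bond changes have come, the transition state is central.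

How do the three bonds stand at that top? The calculation finds that at the transition state, N6-H9 is further along than C5-C4, and that at the transition state, C9-H9 and N6-H9 are about equally far along. On the sequence along the whole path: the blind forecast that C5-C4 would change before N6-H9 along the path is one that the numbers lean against: they put N6-H9 ahead, though not by enough on every measure for a firm call.

Now turn to the product end, and look again at the same three distances: at 98% of the stretch of the path in which the bonds change the electronic energy at B3LYP-D3(BJ)/def2-SVP in the gas phase is -1.1 kcal/mol above the complex of the two partners, with C5-C4 at 1.78 Å (bond order 0.84), N6-H9 at 1.01 Å (0.91), C9-H9 at 2.24 Å (0.02).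

On the course of the path between the two ends: the blind forecast that the path would run in one stage holds: the path runs in one stage.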